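Look at the reaction as drawn, and keep your eye on the groups: `CO[C@H:8]1[C:7](=O)[CH:2]=[C:3]1c1ccc(C)cc1>>CO/[CH:8]=[C:3](/c1ccc(C)cc1)[CH:2]=[C:7]=O`. What sits on the reacting atoms? C8 carries a methoxy group, attached through its oxygen, and one hydrogen, and it is the stereocentre of the reactant. C7 is the carbonyl carbon: its oxygen is doubly bonded to it, and it carries no other substituent. C2 carries one hydrogen. C3 carries the aryl group, a benzene ring with a methyl group para to the point of attachment. You can see, then, that the methoxy group and the aryl group stand on neighbouring atoms, C8 and C3, and that the carbonyl carbon C7 is bonded directly to the methoxy-bearing C8.

As drawn, from left to right, this step is an electrocyclic ring opening of a cyclobutenone to a vinylketene.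

Which bonds change? Walk round the reactant with me. Four carbon atoms make up its ring: C7 is bonded to C8, C8 to C3, C3 to C2, and C2 back to C7. Of these ring bonds, the one between C2 and C3 is drawn double, and the one between C7 and the carbonyl oxygen lies outside the ring. Now take the ring apart. C7-C8 breaks, and this is the one connection between atoms that is lost, so the ring becomes an open chain. What happens to the remaining three bonds? C3-C8 rises to a double bond. C7-C2 rises to a double bond as well. C2-C3 drops to a single bond.

Now read the product `CO/[CH:8]=[C:3](\[CH:2]=[C:7]=O)c1ccc(C)cc1` along its chain, starting from the methoxy end. C8, with its methoxy group and its hydrogen, is doubly bonded to C3. C3, with its aryl group, is singly bonded to C2. C2, with its hydrogen, is doubly bonded to C7. And what about C7? It now has two double bonds, one to C2 and one to its oxygen, and that is the ketene end of the chain. C8 has become a doubly bonded carbon, and the stereocentre of the reactant is gone. Each substituent stays on the atom that carried it in the reactant.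

A bond's progress is the share made of its change in Wiberg bond order from end to end of the path; the energies, electronic, in the gas phase, at B3LYP-D3(BJ)/def2-SVP, count from the minimum at the reactant end of the path. The barrier comes to 33.4 kcal/mol, the reaction energy to +3.0 kcal/mol. The saddle point in numbers: C7-C8 2.12 Å (bond order 0.40). There the breaking bond has come 57% of its way; in its class, 632 steps computed alike, the median is 59% and eight of ten lie between 56% and 63%: this step lies at the lower edge of that span. Of these steps the half with a reaction energy of -1.5 kcal/mol or under has its saddle points at a median of 58%, the other half at 60%: in this class the bonds have come less far at the saddle points of the steps with the lower reaction energies; this step is of the half with the higher reaction energies. Three classes computed alike, in the order of their median reaction energies, each with that median and with the median of how far the bonds have come at its saddle points: 405 steps of the kind a 1,3-dipolar cycloaddition of a sulfine (a thiocarbonyl oxide) to an alkyne: -57.5 kcal/mol, 30%; 195 steps of the kind a rearrangement of an isocyanide to a nitrile: -19.3 kcal/mol, 61%; this step's own class, 632 steps: -1.5 kcal/mol, 59%. At the more reliable ωB97M-V/def2-TZVP the median reaction energy for the 1,3-dipolar cycloaddition of a sulfine to an alkyne would be about -50 kcal/mol in place of -57.5 kcal/mol.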